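`Br[C:5]([CH:2]=[CH2:9])=[CH2:8].FC(F)(F)[CH:6]=[O:3]`

The ring of atoms in which the bonds change has six members, C8, C5, C2, C9, O3 and C6 in that order around the loop, and the approach taken here is endo. Four of these atoms come from the bromobutadiene `C=CC(=C)Br`, labelled `Br[C:5]([CH:2]=[CH2:9])=[CH2:8]`. It is an open chain of four carbons. C8 is a methylene end, double-bonded to C5; C5 carries the bromine and is singly bonded to C2; C2 carries one hydrogen and is double-bonded to C9, the other methylene end. The remaining two ring atoms come from trifluoroacetaldehyde `O=CC(F)(F)F`, labelled `FC(F)(F)[CH:6]=[O:3]`. Its carbon, C6, carries one hydrogen and the trifluoromethyl group, and is double-bonded to the oxygen O3.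

Two new bonds form. C8-C6 forms between one methylene end and the aldehyde carbon, and C9-O3 forms between the other methylene end and the oxygen. C8-C5 drops to a single bond, C2-C9 drops to a single bond, and C6-O3 drops to a single bond. C5-C2 rises to a double bond. Every atom of both molecules stays in the product.

That product is `FC(F)(F)[C@@H:6]1[CH2:8][C:5](Br)=[CH:2][CH2:9][O:3]1`, a dihydropyran: a six-membered ring with one oxygen and one carbon-carbon double bond. The bromine stays on C5, which is now one carbon of the ring double bond; C2, with its hydrogen, is the other. C8 is a ring methylene group between C5 and C6, and C9 is a ring methylene group between C2 and O3. The trifluoromethyl group stays on C6, which is bonded to the ring oxygen and is a stereocentre, drawn as one mirror form.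

This reaction's class has a card, which rests on 30 reactions of our own computing; each is, as drawn, a hetero-Diels-Alder reaction of a diene with a heterodienophile, and has a path that joins its two ends; all of them are computed here along the path that takes the endo approach, and pair a 2-substituted open-chain diene with an aliphatic aldehyde. At ωB97M-V/def2-TZVP//B3LYP-D3(BJ)/def2-SVP in the gas phase, all energies are electronic; a barrier counts from the separated molecules. From 19.1 kcal/mol to 29.4 kcal/mol run the middle eight tenths of the card's barriers; the median of all is 27.0 kcal/mol. Tried on its own members, each left out in turn, the median of the others misses the calculated barrier by 2.6 kcal/mol on the mean; 60% of these estimates lie within two kcal/mol. For this reaction the estimate, the median of the other members, is 27.0 kcal/mol. Its calculated barrier is 17.3 kcal/mol. That lies under the lower end of the span of the card's middle eight tenths. The estimate missed by 9.7 kcal/mol, too high; that is larger than the card's mean error of 2.6 kcal/mol. At the saddle point, C8-C6: between 2.03 Å and 2.10 Å in eight of ten of the card's reactions, 2.06 Å by the card's estimate, 2.01 Å in the calculation; C9-O3: between 1.95 Å and 2.04 Å in eight of ten of the card's reactions, 2.00 Å by the card's estimate, 2.17 Å in the calculation. As judged by how far its bonds have changed, the saddle point is early.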